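The forecaster looked at `C1CCCCN=C1c1[c:1](n(c2ccccc21)-c1cc(Cl)ccc1)[O-:2].C=C[CH2:7][Br:9]>>n1([c:1](c(C2=NCCCCC2)c2ccccc12)[O:2][CH2:7]C=C)-c1cccc(c1)Cl.[Br-:9]` and expected O2 to attack C7 from the back, with bromide leaving from the opposite side.

The change drawn is a halide displacement at carbon by an aryloxide.

What do the structures show? In the substrate O2 carries the formal negative charge and is bonded to C1. The substrate's five-membered ring also bears a seven-membered imine ring, and its nitrogen bears a chlorophenyl group. In the allyl bromide C7 is the methylene carbon next to the vinyl group, and it bears Br9. O2-C7 forms and C7-Br9 breaks.

How high should the barrier be? The forecaster reasoned that the charge on O2 spread through C1 and onward into the imine group. It thought the aryl group on nitrogen would withdraw a little more density. The forecaster concluded that the oxygen was a considerably weaker nucleophile than a simple alkoxide. It pictured something closer to a stabilized phenoxide or enolate. The forecaster argued that the neighbouring vinyl group would help at C7 and that bromide would be a good leaving group. It weighed these effects against each other to reach its figure for the barrier.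

What should the transition state look like? The forecaster reasoned that the weak nucleophile pointed to a somewhat late transition state. It expected C7-Br9 to be clearly stretched and O2-C7 to be partly formed.

Now the calculation.

The geometries and energies are those of OrbMol v2 (a neural network potential). Values are gas-phase free energy (1 atm, 298 K, low modes after Grimme), measured from the two partners' complex, except where stated.

The height of the step is the first question to settle. For the substrate and the allyl bromide the computation finds a barrier that comes to 19.9 kcal/mol. The blind guess of 15.0 kcal/mol for the barrier turned out 4.9 kcal/mol too low. A single starting conformer underlies the barrier.

What is the geometry around the reacting carbon? The computed structure shows O2-C7-Br9 at 163° in the transition state.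

How far have the bonds changed? GFN2-xTB provided both the charges and the Wiberg bond orders. Three bonds around the reacting atoms carry these values: O2-C7 with a bond order of 0.34 at the saddle point, C7-Br9 with a bond order of 0.38 and O2-C1 with a bond order of 1.33.

The bond that breaks comes next. The computed structures set a C7-Br9 distance of 1.97 Å in the path's first minimum beside C7-Br9 at 2.59 Å in the transition state. The guess of 2.40 Å for C7-Br9 was 0.19 Å too short.

The bond that forms remains. The computed structures give an O2-C7 distance of 1.46 Å at the path's product end, against an O2-C7 distance of 1.96 Å at the saddle. The guess of 2.00 Å for O2-C7 came out 0.04 Å too long. The potential was built to copy ωB97M-V/def2-TZVPD.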